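At the reactant end of the path, before any bond has started to change, two separate molecules stand apart, and the reaction as drawn is `[CH:9]#[N+:7][NH-:2].CC(C)([N+](=O)[O-])[CH:3]=[O:5]>>CC(C)([N+](=O)[O-])[C@H:3]1[NH:2][N:7]=[CH:9][O:5]1`. As drawn, from left to right, this step is a 1,3-dipolar cycloaddition of a nitrile imine to a carbonyl group.

What is the nitrile imine here? It is `[CH:9]#[N+:7][NH-:2]`, a chain of three heavy atoms. C9 carries one hydrogen and is joined by a triple bond to N7, which bears a formal positive charge. N7 is joined by a single bond to N2, which carries one hydrogen and a formal negative charge. These two hydrogens are the only substituents on the chain, one at each end.

What does the carbonyl group carry? The second molecule is the aldehyde `CC(C)([CH:3]=[O:5])[N+](=O)[O-]`. C3 is joined by a double bond to O5 and carries one hydrogen. Its remaining bond goes to a carbon that bears two methyl groups and a nitro group. That carbon has no hydrogen, and the nitro group stands on the atom next to C3. O5 carries nothing beyond its bond to C3.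

Which bonds change between the two ends? Two bonds form: C9-O5 and N2-C3. Each end of the nitrile imine thus finds one atom of the carbonyl group, C9 the oxygen and N2 the carbon. No bond breaks as drawn. O5-C3 drops to a single bond. C9-N7 is drawn as a triple bond in the reactant and as a double bond in the product. N7-N2 is drawn as a single bond on both sides.

What stands at the product end? It is `CC(C)([C@H:3]1[NH:2][N:7]=[CH:9][O:5]1)[N+](=O)[O-]`, which has a ring of five atoms: O5, C3, N2, N7 and C9 in that order around it. C3 is drawn with one definite configuration and bears its hydrogen, O5, N2 and the carbon with the two methyl groups and the nitro group. N2 keeps its hydrogen, and so does C9. The formal charges on N2 and N7 are gone, and the only formal charges left are those of the nitro group.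

What lies between these ends? At the saddle point the reacting atoms form a ring of five atoms, and the path was followed from there down to both ends. How far along that path does the saddle point lie, and where does this step stand among its like?

At B3LYP-D3(BJ)/def2-SVP in the gas phase: electronic energies, counted from the complex of the two partners; a bond's progress is the share made of its change in Wiberg bond order between the path's two ends. This step's barrier is 8.6 kcal/mol and its reaction energy -44.1 kcal/mol. The saddle point in numbers: C9-O5 2.13 Å (bond order 0.25) and N2-C3 2.07 Å (bond order 0.38). On the mean the two forming bonds have come 29% of their way at the saddle point; the 54 steps of its class computed alike show a median of 26%, eight of ten between 25% and 29%: this step lies at the upper edge of that span, within a point of its end. These steps split at their median reaction energy, -42.9 kcal/mol: the more downhill half has its saddle points at a median of 26%, the other half at 27%: within a point of each other: in this class the two halves do not part; this step is of the more downhill half. Three classes computed alike, in the order of their median reaction energies, each with that median and with the median of how far the bonds have come at its saddle points: this step's own class, 54 steps: -42.9 kcal/mol, 26%; 675 steps of the kind a 1,3-dipolar cycloaddition of a diazo compound to an alkene: -23.3 kcal/mol, 34%; 53 steps of the kind a 1,3-dipolar cycloaddition of a diazo compound to a nitrile: -10.0 kcal/mol, 33%. Eight of ten or more of the steps of this step's class keep within 3 points of its median; allow for as much on a next step of the class. At the more reliable ωB97M-V/def2-TZVP the median reaction energy for the 1,3-dipolar cycloaddition of a diazo compound to an alkene would be about -31 kcal/mol in place of -23.3 kcal/mol.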